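I begin where the forecaster began. It saw the structures, the bonds that change, the level and the medium. It saw no number of the calculation. So I write the step down and look at it: `CCOc1ccc[n:5]c1.C1C[CH:1]([Cl:3])C1>>CCOc1ccc[n+:5]([CH:1]2CCC2)c1.[Cl-:3]`

As drawn, from left to right, this step is a Menshutkin-type alkylation of an azine at nitrogen by an alkyl halide.

I name the players: partner A is `CCOc1ccc[n:5]c1`, which bears N5, and partner B is `[Cl:3][CH:1]1CCC1`, which bears C1 and Cl3. Partner A has a ring of six atoms, one of them nitrogen, and that ring bears an ethoxy group. Partner B is a ring of four carbons with one chlorine on it. N5-C1 forms. C1-Cl3 breaks. Nitrogen ends with a formal plus charge, and chlorine leaves as chloride. Two neutral molecules go in, and two ions come out. That much I can read off the drawing, and I commit to it.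

Now I follow the forecaster's reasoning, step by step. The forecaster reasoned that charge would be created from neutral molecules. It expected the step to end near thermoneutral or slightly uphill, and that should push the transition state toward the product side. The forecaster pictured N5 coming in on C1 from the side opposite the chloride. It reasoned that C1 would have to flatten on the way. It expected the small ring to resist those angle changes, and that should put the barrier above that of an open-chain secondary chloride. The forecaster judged that the ethoxy group would slightly dampen the nucleophilicity of N5. It expected chloride to be a moderate leaving group. The forecaster reasoned that heavy charge separation would require a well stretched carbon-chlorine bond before the nitrogen-carbon bond had substantially formed. The forecaster concluded that the transition state would lie late. It expected the nitrogen-carbon bond to be still clearly longer there than in the product. It would then name one figure for the barrier and one for each bond.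

Now I turn to the calculation. I start with the orbitals of the two partners. The gap from the HOMO of partner A to the LUMO of partner B at B3LYP-D3(BJ)/ma-def2-SVP (with p functions on hydrogen), 6.7 eV, and the gap from the HOMO of partner B to the LUMO of partner A at B3LYP-D3(BJ)/ma-def2-SVP (with p functions on hydrogen), 6.9 eV, are about the same.

Next I take the path itself. The path has a single stage, and the saddle point on it carries a single imaginary frequency of 384i cm-1.

I need energies now, so I fix their terms: energies are given in electronic energy at M06-2X/def2-TZVP//B3LYP-D3(BJ)/ma-def2-SVP (with p functions on hydrogen) in a conductor-like polarizable continuum model of acetonitrile, unless something else is named, and a barrier is counted from the separated molecules; the geometries were optimised in that medium too. I look at the two ends of the step. Between them the calculation has a -10.7 kcal/mol reaction energy in electronic energy between the separate, relaxed molecules of the two sides at M06-2X/def2-TZVP//B3LYP-D3(BJ)/ma-def2-SVP (with p functions on hydrogen) in a conductor-like polarizable continuum model of acetonitrile. At this level and counted this way, the step ends downhill, lower than the forecaster's guess of near thermoneutral or slightly uphill.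

Now the climb itself. On the geometries optimised at B3LYP-D3(BJ)/ma-def2-SVP (with p functions on hydrogen), the saddle point's and those of the minima on both sides, the barrier in electronic energy above the separated molecules in a conductor-like polarizable continuum model of acetonitrile comes to 17.6 kcal/mol at B3LYP-D3(BJ)/ma-def2-SVP (with p functions on hydrogen), 25.4 kcal/mol at PBE0-D3(BJ)/def2-TZVP, 25.7 kcal/mol at ωB97M-V/def2-TZVP, 26.1 kcal/mol at ωB97X-D/def2-TZVP and 27.4 kcal/mol at M06-2X/def2-TZVP. The blind forecast of 34.0 kcal/mol for the barrier in electronic energy above the separated molecules at M06-2X/def2-TZVP//B3LYP-D3(BJ)/ma-def2-SVP (with p functions on hydrogen) in a conductor-like polarizable continuum model of acetonitrile was 6.6 kcal/mol too high.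

What does the medium do to the climb? Going from the gas phase to a conductor-like polarizable continuum model of acetonitrile at B3LYP-D3(BJ)/ma-def2-SVP (with p functions on hydrogen), both on the geometries optimised in a conductor-like polarizable continuum model of acetonitrile, in electronic energy, lowers the barrier, counted from the separated molecules, by 7.4 kcal/mol. I try the other two media as well. Going from the gas phase to a conductor-like polarizable continuum model of dichloromethane at B3LYP-D3(BJ)/ma-def2-SVP (with p functions on hydrogen), both on the geometries optimised in a conductor-like polarizable continuum model of acetonitrile, in electronic energy, lowers the barrier, counted from the separated molecules, by 6.6 kcal/mol. Going from the gas phase to a conductor-like polarizable continuum model of water at B3LYP-D3(BJ)/ma-def2-SVP (with p functions on hydrogen), both on the geometries optimised in a conductor-like polarizable continuum model of acetonitrile, in electronic energy, lowers the barrier, counted from the separated molecules, by 7.5 kcal/mol.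

I go on to the geometry, and I begin with the bond that breaks. Partner B brings C1-Cl3 at 1.83 Å at the reactant end of the path. The optimised saddle point has C1-Cl3 at 2.46 Å at the transition state. The forecast of 2.45 Å for C1-Cl3 was 0.01 Å too short, which counts as a hit.

I move to the bond that forms. The optimised structure has N5-C1 at 2.35 Å. The forecast of 2.05 Å for N5-C1 was 0.30 Å too short. The product brings N5-C1 at 1.48 Å at the product end of the path. The three reacting atoms make an angle N5-C1-Cl3 of 157° at the transition state.

What moves in the imaginary mode? N5-C1 makes up 46% of the stretching of the two forming and breaking bonds in the imaginary mode, and C1-Cl3 makes up 54% of the stretching of the two forming and breaking bonds in the imaginary mode.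

Next I want the charges on those three atoms. Charges are IAO charges and bond orders are Wiberg bond orders in the IAO basis, at B3LYP-D3(BJ)/ma-def2-SVP (with p functions on hydrogen). I begin with N5 with a charge of -0.32 e at the reactant end of the path, C1 with a charge of -0.06 e and Cl3 with a charge of -0.19 e. The saddle point then shows N5 with a charge of -0.22 e at the transition state, C1 with a charge of 0.12 e and Cl3 with a charge of -0.70 e. I count it per molecule too. Partner A has given up 0.18 e of charge at the transition state, and partner B has taken up 0.18 e of charge at the transition state.

One question remains: how far have the bonds come? The saddle point shows a bond order of 0.23 for N5-C1 at the transition state and a bond order of 0.39 for C1-Cl3. N5-C1 stands at 25% of its change in bond order, and C1-Cl3 stands at 58% of its change in bond order. At the transition state, N5-C1 is less advanced than C1-Cl3. The balance of the two comes to a synchronicity of 0.59 at the transition state. The two forming and breaking bonds have made 42% of their change in bond order on average at the transition state. The blind forecast that the transition state would be late does not hold: this is a central transition state.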